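`C[Si](C)(C)[CH:6]=[N+:9]=[N-:8].C[C:7]#[C:1]Br`

The bonds to be made are C6-C7 and N8-C1, and the bonds to be taken down in order are C6-N9 and C7-C1, all labelled on this drawing: `C[Si](C)(C)[CH:6]=[N+:9]=[N-:8].C[C:7]#[C:1]Br>>C[Si](C)(C)[C@H:6]1[N:9]=[N:8][C:1](Br)=[C:7]1C`. The step drawn here, read from left to right, is a 1,3-dipolar cycloaddition of a diazo compound to an alkyne. The left-hand molecule is trimethylsilyldiazomethane. Its carbon, C6, bears one hydrogen and a trimethylsilyl group, and a double bond joins it to N9. N9 carries the formal plus charge and is double-bonded in turn to the end nitrogen, N8, which carries the formal minus charge. The right-hand molecule is bromopropyne. C1 bears the bromine, C7 bears a methyl group, and a triple bond joins the two. C6 and N8 are the two ends of the diazo unit, and C7 and C1 are the two alkyne carbons that have to receive them. As drawn, C6 pairs with C7, the carbon carrying the methyl group, and N8 pairs with C1, the carbon carrying the bromine. Two bonds form, and no bond breaks outright. C6-N9 drops to a single bond. C7-C1 drops to a double bond. N9-N8 is drawn as a double bond on both sides of the arrow, so the drawing gives it no change. What is new in the product is a neutral five-membered ring, with both formal charges gone. C6 is now a stereocentre, bearing hydrogen, the silyl group, N9 and C7. The geometries come from B3LYP-D3(BJ)/def2-SVP; the barriers, electronic energies in the gas phase, count from the separated molecules. From M06-2X/def2-TZVP to ωB97M-V/def2-TZVP this step's barrier goes from 21.9 kcal/mol to 19.8 kcal/mol: by -2.1 kcal/mol. In its class, 226 steps computed alike, the same change comes to -1.9 kcal/mol in the median and to between -2.4 kcal/mol and -1.4 kcal/mol in eight of ten: this step lies inside that span. In eight of ten or more of these steps the class's median, added to the barrier at M06-2X/def2-TZVP, gave the barrier at ωB97M-V/def2-TZVP to within 0.5 kcal/mol: on a next step of the class computed alike allow for that much. For this step the sum is 20.0 kcal/mol and the barrier at ωB97M-V/def2-TZVP 19.8 kcal/mol: 0.2 kcal/mol apart, within the allowance.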